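`C[C:7](/[CH:2]=[C:1](/c1ccc([N+](=O)[O-])cc1)[CH:8]=[CH2:6])=[C:9]=O`

When the 4-nitrophenyl group on C1 of a dienyl ketene is exchanged for a pentafluorophenyl group, what becomes of the barrier to ring closure?

The 4-nitrophenyl member reacts as `C[C:7](/[CH:2]=[C:1](/c1ccc([N+](=O)[O-])cc1)[CH:8]=[CH2:6])=[C:9]=O>>C[C:7]1=[CH:2][C:1](c2ccc([N+](=O)[O-])cc2)=[CH:8][CH2:6][C:9]1=O`, and the pentafluorophenyl member starts from `[CH2:6]=[CH:8]/[C:1](=[CH:2]\[C:7](C)=[C:9]=O)c1c(F)c(F)c(F)c(F)c1F` and closes in the same way. Along the chain of the reactant, C6 is the methylene end and is doubly bonded to C8. C8 is joined to C1, C1 is doubly bonded to C2, and C2 is joined to C7. C7 carries a methyl group and is doubly bonded to C9, which carries the oxygen. In the product, C9-C6 forms. C7-C2 rises to a double bond and C1-C8 rises to a double bond; C9-C7 drops to a single bond, C2-C1 drops to a single bond and C8-C6 drops to a single bond.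

The group that varies sits on C1. That atom has the same three neighbours in reactant and product, yet C2-C1 and C1-C8 both meet there, and both change in the step. C1 stands two bonds away from C6, one end of the new bond, and three bonds away from C9, the other end. Two questions are open. Does an exchange at this position reach the barrier at all? And does it reach the atoms that are being joined?

For the energies in what comes next, energies are given in electronic energy at ωB97M-V/def2-TZVP//B3LYP-D3(BJ)/def2-SVP in the gas phase, unless something else is named, and a barrier is counted from the minimum at the reactant end of the path. Across the pair, from the 4-nitrophenyl member to the pentafluorophenyl member the barrier in electronic energy above the minimum at the reactant end of the path at ωB97M-V/def2-TZVP//B3LYP-D3(BJ)/def2-SVP in the gas phase goes down by 1.1 kcal/mol, from 10.1 kcal/mol to 9.0 kcal/mol.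

Now the transition states, one member beside the other. Bond orders are Wiberg bond orders in the IAO basis and charges are IAO charges, at B3LYP-D3(BJ)/def2-SVP. As for the place of the saddle point on the path, the transition state is early in both members. The bond to ask about is C9-C6, the one new link of the ring. How much of its change in bond order has it made, and what charge do its two atoms carry? The two members are about the same in the share of its change in bond order that C9-C6 has made, the charge on C9 and the charge on C6, all at the transition state.

Where does each path end? The calculation assigns the closure of the nitro compound a reaction energy for the 4-nitrophenyl member of -33.0 kcal/mol in electronic energy between the minima at the two ends of the path at ωB97M-V/def2-TZVP//B3LYP-D3(BJ)/def2-SVP in the gas phase. The closure of the fluorinated compound comes to a reaction energy for the pentafluorophenyl member of -34.0 kcal/mol in electronic energy between the minima at the two ends of the path at ωB97M-V/def2-TZVP//B3LYP-D3(BJ)/def2-SVP in the gas phase.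

The geometry optimisation supplies another pair of barriers. One closure shows a 6.4 kcal/mol barrier in electronic energy above the minimum at the reactant end of the path at B3LYP-D3(BJ)/def2-SVP in the gas phase for the 4-nitrophenyl member. The other shows a 5.4 kcal/mol barrier in electronic energy above the minimum at the reactant end of the path at B3LYP-D3(BJ)/def2-SVP in the gas phase for the pentafluorophenyl member.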